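`C[C:4]([CH:5]=[CH2:8])=[CH2:1].c1csc([CH:2]=[O:9])c1`

What happens to the barrier, and to the two new bonds at the transition state, when the methyl group on C4 of the diene is exchanged for a formyl group?

The methyl member joins the diene `C=CC(=C)C` to the aldehyde `O=Cc1cccs1`, and the formyl member joins the diene `C=CC(=C)C=O` to the same aldehyde. The labelled reaction of the methyl member is `C[C:4]([CH:5]=[CH2:8])=[CH2:1].c1csc([CH:2]=[O:9])c1>>C[C:4]1=[CH:5][CH2:8][C@H:2](c2cccs2)[O:9][CH2:1]1`, and the formyl member carries the same labels. Reading the drawn structures, C8 bonds to the aldehyde carbon C2 and C1 bonds to the aldehyde oxygen O9. The product holds a ring of six atoms, in which C5-C4 is a double bond and C8-C5, C4-C1 and C2-O9 are single bonds. The varied group stands on C4, and C4 forms no new bond of its own. It is bonded directly to C1, one of the two diene atoms that gain a new bond, while C8, the other one, is reached from C4 through C5.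

Three questions are open. How high is the barrier with each group? Where does each reaction end? And does the exchange reach the bond at C1, the bond at C8, or both?

Barriers are counted from the separated molecules; unless something else is named they are given in electronic energy, in the gas phase, at ωB97M-V/def2-TZVP//B3LYP-D3(BJ)/def2-SVP. The members are compared by their exo transition states, and the endo ones are left out. For this pair, from the methyl member to the formyl member the barrier in electronic energy above the separated molecules at ωB97M-V/def2-TZVP//B3LYP-D3(BJ)/def2-SVP in the gas phase goes down by 5.2 kcal/mol, from 30.1 kcal/mol to 24.9 kcal/mol. As for where the step ends, the reaction energy in electronic energy between the separate, relaxed molecules of the two sides at ωB97M-V/def2-TZVP//B3LYP-D3(BJ)/def2-SVP in the gas phase for the methyl member, -23.4 kcal/mol, is higher than that for the formyl member, -26.6 kcal/mol.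

Now to the transition state of each member. By bond order is meant the Wiberg bond order in the IAO basis, at B3LYP-D3(BJ)/def2-SVP. The transition state is central in both members. Within each member, which of the two new bonds has come further? At the transition state of the methyl member, C1-O9 and C8-C2 are about equally far along, and at the transition state of the formyl member, C8-C2 is less advanced than C1-O9.

C1-O9 is the bond that ends on the atom beside the varied group. How far has it come, and how long is it? The share of its change in bond order that C1-O9 has made at the transition state of the formyl member, 57%, is larger than that at the transition state of the methyl member, 44%. In distance, C1-O9 at the transition state of the formyl member, 1.76 Å, is shorter than that bond at the transition state of the methyl member, 1.93 Å.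

Then C8-C2, the bond at the other end of the diene. How far has that one come? The share of its change in bond order that C8-C2 has made at the transition state of the formyl member, 31%, is smaller than that at the transition state of the methyl member, 42%. And its length? C8-C2 at the transition state of the methyl member, 2.16 Å, is shorter than that bond at the transition state of the formyl member, 2.38 Å.

Does the barrier go along with the C8-C2 distance in this pair?

In this pair the lower barrier in electronic energy above the separated molecules at ωB97M-V/def2-TZVP//B3LYP-D3(BJ)/def2-SVP in the gas phase goes with the longer C8-C2 distance at the transition state.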